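Start with what sits on the reacting atoms in `CC[C:5]#[N+:7][CH2-:8].C/[CH:3]=[CH:1]/C=O>>CC[C:5]1=[N:7][CH2:8][C@H:1](C=O)[C@H:3]1C`. The step drawn here, read from left to right, is a 1,3-dipolar cycloaddition of a nitrile ylide to an alkene.

The ylide `[CH2-:8][N+:7]#[C:5]CC` offers a chain of three reacting atoms: C5, N7 and C8. C5 carries an ethyl group and is triple-bonded to N7. N7 carries the formal positive charge and has no substituent of its own, just its bonds to C5 and C8. C8 is a plain methylene end with two hydrogens and the formal negative charge.

The partner `C/[CH:3]=[CH:1]/C=O` is an aldehyde with a trans carbon-carbon double bond between C3 and C1. C3 carries a methyl group and one hydrogen. C1 carries one hydrogen and the formyl group, with the aldehyde carbon attached directly to it. That aldehyde carbon is not a reacting atom, and its carbon-oxygen double bond is drawn the same on both sides of the arrow.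

Two bonds form, both between carbons. C5-C3 joins the ethyl-bearing end of the ylide to the methyl-bearing alkene carbon. C8-C1 joins the methylene end to the formyl-bearing alkene carbon. The C3-C1 bond drops to a single bond. Nothing in the drawing breaks outright, and no atom is lost from either molecule.

The product `CC[C:5]1=[N:7][CH2:8][C@H:1](C=O)[C@H:3]1C` is a neutral molecule with a five-membered ring of C5, N7, C8, C1 and C3, a carbon-nitrogen double bond where the ylide had its triple bond, and stereocentres at C1 and C3.

On geometries from B3LYP-D3(BJ)/def2-SVP throughout: electronic energies in the gas phase, with barriers from the complex of the two partners. The two molecules first bind to a complex that lies 6.3 kcal/mol below them at B3LYP-D3(BJ)/def2-SVP; the saddle point lies above that complex and 1.8 kcal/mol below the separated molecules: hence the barriers here count from the complex. One caution: in a basis of this size each partner borrows the other's basis functions once the two are close, which lowers the complex and the transition state by a few kcal/mol against the separated molecules (basis-set superposition). From B3LYP-D3(BJ)/def2-SVP to ωB97M-V/def2-TZVP this step's barrier goes from 4.5 kcal/mol to 6.5 kcal/mol: by +2.0 kcal/mol. Eight of ten of the 193 steps of its class computed alike show a move between +0.5 kcal/mol and +1.9 kcal/mol, with a median of +1.3 kcal/mol: this step lies over the upper end of that span. In eight of ten or more of these steps the class's median, added to the barrier at B3LYP-D3(BJ)/def2-SVP, gave the barrier at ωB97M-V/def2-TZVP to within 0.8 kcal/mol: on a next step of the class computed alike allow for that much. On this step itself 4.5 kcal/mol with the median added gives 5.8 kcal/mol, 0.7 kcal/mol from the 6.5 kcal/mol at ωB97M-V/def2-TZVP: within that allowance; that allowance is the span's longer side: a step can lie beyond the nearer end of the span and within the allowance; taken as it is, the barrier at B3LYP-D3(BJ)/def2-SVP misses that at ωB97M-V/def2-TZVP by 2.0 kcal/mol; this step is one of the 193 steps counted.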